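`c1cc(-c2ccncc2)[n:6][c:3]([N:5]=[N+:1]=[N-:9])c1>>c1cc(-c2ccncc2)[n:6]2[n:9][n:1][n:5][c:3]2c1`

`c1cc(-c2ccoc2)[n:6][c:3]([N:5]=[N+:1]=[N-:9])c1>>c1cc(-c2ccoc2)[n:6]2[n:9][n:1][n:5][c:3]2c1`

Each of the two reactions drawn here, read from left to right, is an azide-tetrazole ring closure.

In the 4-pyridyl member and the 3-furyl member alike, the reactant is a pyridine ring with an azide group on C3, and C3 is bonded to the ring nitrogen N6. The azide is a chain of three nitrogens: N5 is bonded to C3, N1 stands in the middle with a formal positive charge, and N9 is the terminal atom with a formal negative charge. The other ring positions are three carbons that each carry a hydrogen and one carbon that carries the varied group. In both reactions N6-N9 forms, no bond breaks as drawn, and C3-N5 gains double-bond character. The closure gives a five-membered ring of N6, N9, N1, N5 and C3, which is a tetrazole ring of four nitrogens and one carbon. This ring shares C3 and N6 with the six-membered ring, and the drawn products carry no formal charges. The members differ in the group on the second carbon neighbour of N6. In the 4-pyridyl member it is a six-membered ring with one nitrogen, attached through the carbon opposite that nitrogen. In the 3-furyl member it is a five-membered ring with one oxygen, attached through a carbon separated from the oxygen by one further carbon. The group thus sits next to N6, an atom that gains a bond, and the carbon carrying it gains none. Each product keeps its group on that carbon, beside N6.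

A barrier means, for both members, the height above the reactant at its lowest located minimum; no lower barrier is named where the two lie within 1.0 kcal/mol; electronic energy and the gas phase hold for every barrier here; each structure is the one optimised at B3LYP-D3(BJ)/def2-SVP, whatever the level of its energy. At B3LYP/def2-SVP the calculation gives 22.2 kcal/mol for the 4-pyridyl member and 20.7 kcal/mol for the 3-furyl member; between the two lies a gap of 1.5 kcal/mol, the 3-furyl member being the lower. At B3LYP-D3(BJ)/def2-SVP the barrier is 21.1 kcal/mol for the 4-pyridyl member and 19.6 kcal/mol for the 3-furyl member: the two lie 1.5 kcal/mol apart, and the 3-furyl member has the lower barrier. With the change of level the 4-pyridyl member's barrier moves by -1.1 kcal/mol and the 3-furyl member's by -1.1 kcal/mol; the gap, the 3-furyl member's barrier less the 4-pyridyl member's, stays at -1.5 kcal/mol: no move, to the tenth. Over 424 counted pairs, made of 368 reactions of this class, a barrier's move has a median size of 0.6 kcal/mol, a gap's move one of 0.1 kcal/mol, and eight of ten gaps move by no more than 0.1 kcal/mol; 86 of the pairs have a gap that is called at B3LYP/def2-SVP: at B3LYP-D3(BJ)/def2-SVP the order is kept in 79 of these, turned round in none and too close to call in 7; this pair is among those counted. If a further pair of this class is in question, the gap at B3LYP-D3(BJ)/def2-SVP is estimated as the gap at B3LYP/def2-SVP, plus or minus 0.1 kcal/mol in eight cases of ten; against a gap's 0.1 kcal/mol, a barrier's own median move is 0.6 kcal/mol: twice as much or more; none of these numbers says how accurate either level is. This pair's gap moves by 0.0 kcal/mol, within the 0.1 kcal/mol that eight of ten keep; the order of the two holds, with the 3-furyl member the lower at B3LYP/def2-SVP as at B3LYP-D3(BJ)/def2-SVP.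

How often such an estimate holds was counted on some computed cases of the class; for further cases it may hold less often.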